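Let us begin with what the drawing shows. The reactant is `O=C(O)[CH2:9][C-:6]=[NH2+:3]`. C6 carries a formal negative charge and has just two neighbours: N3, drawn doubly bonded to it and formally positive with two hydrogens, and C9. C9 is a methylene carbon, and its other neighbour is the carboxylic acid group. The product is `O=C(O)/[CH:9]=[CH:6]/[NH2:3]`, with a neutral amino group on C6 and a double bond drawn between C9 and C6.

Which bonds change? H9 sits on C9 in the reactant and on C6 in the product. C9-H9 breaks and C6-H9 forms. C9-C6 rises to a double bond, and N3-C6 drops to a single bond. The three reacting atoms C9, H9 and C6 make a ring of three at the saddle point.

What would one expect from the structures alone? The forecaster reasoned that the nitrogen lone pair donates strongly into the empty orbital on C6. It reasoned that the hydrogen transfer would have to disrupt this donation, and that positive character would have to build on C9 against the pull of the acid group. Both effects should raise the barrier, so the forecaster expected an appreciable one even for a strongly energy-releasing step. The forecaster argued that the large driving force should leave the breaking bond only stretched, and that the forming bond should be the longer of the two. The forecaster thought that the breaking bond would have lost more bond order than the forming bond would have gained.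

Now the geometry of the three-membered ring. The calculation gives this comparison: C6-H9 at the transition state, 1.23 Å, is shorter than C9-H9, 1.37 Å. On the forming bond, the blind forecast of 1.42 Å for C6-H9 at the transition state was 0.19 Å too long. On the breaking bond, the forecast of 1.32 Å for C9-H9 was 0.05 Å too short, which counts as a hit.

How far has each bond come? A word on terms before we answer: by bond order is meant the Wiberg bond order in the IAO basis, by charge the IAO charge, at B3LYP-D3(BJ)/def2-SVP on the data set's geometries. The calculation gives a C6-H9 bond order of 0.53 at the transition state and a C9-H9 bond order of 0.32. In shares of the change, C6-H9 has made 57% of its change in bond order, and C9-H9 has made 65% of its change in bond order. On the two changing bonds: the blind forecast that C9-H9 would be further along than C6-H9 at the transition state has the numbers leaning in its favour: they put C9-H9 ahead, though not by enough on every measure for a firm call. The average is the next thing to ask for: on average the two forming and breaking bonds stand at 61% of their change in bond order at the transition state. On where that puts the transition state, the saddle point is late.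

What about the two heavy-atom bonds around C6? The calculation gives an N3-C6 bond order of 1.37 at the transition state and a C9-C6 bond order of 1.36. And what kind of hydrogen sits in the bridge? The charges the calculation gives are 0.30 e on H9, -0.20 e on C6 and -0.25 e on C9.

Only now do we need energies, and for those a convention: the level is B3LYP-D3/TZVP in the gas phase and the energies are given in electronic energy, unless something else is named; a barrier is counted from the reactant as the data set optimised it on its own. The RGD1 data set gives the energies, at B3LYP-D3/TZVP; ours, on the set's geometries, are the bond orders and charges, at B3LYP-D3(BJ)/def2-SVP; the set assigned the saddle point to this reaction with a trained classifier, and it reports no path followed from it at a DFT level. How high is the climb? The calculation gives a barrier of 60.7 kcal/mol in electronic energy at B3LYP-D3/TZVP in the gas phase (above the reactant as the data set optimised it on its own). On the barrier, the blind forecast of 35.0 kcal/mol for the barrier in electronic energy at B3LYP-D3/TZVP in the gas phase (above the reactant as the data set optimised it on its own) was 25.7 kcal/mol too low. For the two sides the calculation gives a -42.8 kcal/mol reaction energy in electronic energy at B3LYP-D3/TZVP in the gas phase (between the molecules of the two sides, each as the data set optimised it on its own). For the way back the calculation gives a reverse barrier of 103.5 kcal/mol in electronic energy at B3LYP-D3/TZVP in the gas phase (above the product as the data set optimised it on its own).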